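`C/[C:2](C1CC1)=[S+:3]\[O-:7].FC(F)(F)[C:9]#[CH:4]`

Let us write the two alkynes side by side on the board. One group changes: the substituent on C9 is the trifluoromethyl group in `C#CC(F)(F)F` and the oxazol-2-yl group in `C#Cc1ncco1`. The partner, `C/C(=[S+]\[O-])C1CC1`, is the same molecule in both members, and we draw the step for the oxazol-2-yl member as `C/[C:2](C1CC1)=[S+:3]\[O-:7].c1coc([C:9]#[CH:4])n1>>C[C@@:2]1(C2CC2)[S:3][O:7][CH:4]=[C:9]1c1ncco1`.

Now we locate the change. C9 is one of the reacting atoms. C2 of the partner, the carbon bearing the methyl and cyclopropyl groups, attaches to C9, and O7 attaches to C4, the alkyne carbon bearing hydrogen. The varied group stands directly on an atom that gains a bond, and next to C4, the atom that gains the other one. Two bonds form, C2-C9 and O7-C4, and a ring of five atoms closes through C2, S3, O7, C4 and C9.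

That leaves us with some open questions. Does the exchange of groups move the barrier, and in which direction? Does it show up at C2-C9, on the substituted carbon, at O7-C4, one atom further on, or at both?

We begin with the energy, and for that we fix our convention: barriers are counted from the separated molecules; unless something else is named they are given in electronic energy, in the gas phase, at ωB97M-V/def2-TZVP//B3LYP-D3(BJ)/def2-SVP. From the trifluoromethyl member to the oxazol-2-yl member the barrier in electronic energy above the separated molecules at ωB97M-V/def2-TZVP//B3LYP-D3(BJ)/def2-SVP in the gas phase goes up by 1.3 kcal/mol, from 18.2 kcal/mol to 19.5 kcal/mol.

Now we go to the two transition states, and we need one definition for the bonds: by bond order is meant the Wiberg bond order in the IAO basis, at B3LYP-D3(BJ)/def2-SVP. We take the bond on the substituted carbon to begin with. C2-C9 at the transition state of the trifluoromethyl member, 2.47 Å, is shorter than that bond at the transition state of the oxazol-2-yl member, 2.59 Å. How far has that bond come in each member? The share of its change in bond order that C2-C9 has made at the transition state of the trifluoromethyl member, 23%, and that at the transition state of the oxazol-2-yl member, 20%, are about the same.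

Then we move along the alkyne to C4. O7-C4 at the transition state of the trifluoromethyl member, 1.96 Å, is longer than that bond at the transition state of the oxazol-2-yl member, 1.82 Å. Its progress comes next: the share of its change in bond order that O7-C4 has made at the transition state of the oxazol-2-yl member, 42%, is larger than that at the transition state of the trifluoromethyl member, 33%. Within one member we can now compare the two new bonds: at the transition state of the oxazol-2-yl member, O7-C4 is further along than C2-C9. And where on the path do these structures sit? In the calculation, the transition state is early in both members.

The step ends in the rings `C[C@@]1(C2CC2)SOC=C1C(F)(F)F` and `C[C@@]1(C2CC2)SOC=C1c1ncco1`, and we write the energy of each beside its starting materials. The reaction energy in electronic energy between the separate, relaxed molecules of the two sides at ωB97M-V/def2-TZVP//B3LYP-D3(BJ)/def2-SVP in the gas phase for the trifluoromethyl member, -56.7 kcal/mol, and that for the oxazol-2-yl member, -55.7 kcal/mol, are about the same.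

Another pair of barriers belongs on the board. The barrier in electronic energy above the separated molecules at B3LYP-D3(BJ)/def2-SVP in the gas phase for the trifluoromethyl member, 7.3 kcal/mol, and that for the oxazol-2-yl member, 7.7 kcal/mol, are about the same.

We return to the main pair of barriers and to the distances at the transition state. Does the C2-C9 distance go along with the barrier here?

In this pair the lower barrier in electronic energy above the separated molecules at ωB97M-V/def2-TZVP//B3LYP-D3(BJ)/def2-SVP in the gas phase goes with the shorter C2-C9 distance at the transition state.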